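`CC[C@@H:8]([CH2:1]C(F)(F)F)[N+:7](C)(C)[O-:3]`

C8 carries an ethyl group and N7, and its neighbour C1 carries H1 and a trifluoromethyl group. N7 also bears two methyl groups and O3, with a formal positive charge on N7 and a formal negative charge on O3. The step as drawn is `CC[C@@H:8]([CH2:1]C(F)(F)F)[N+:7](C)(C)[O-:3]>>CC/[CH:8]=[CH:1]\C(F)(F)F.C[N:7](C)[OH:3]`. The step drawn here, read from left to right, is a Cope elimination.

Which bonds have to change? H1-O3 forms, while H1-C1 and C8-N7 break, and C1-C8 rises to a double bond. H1 passes from C1 to O3 in the same step. The charges are IAO charges and the bond orders are of Wiberg's kind, in the IAO basis, at B3LYP-D3(BJ)/def2-SVP.

What should the groups on C1 and C8 do to this step? From the structures one would expect the trifluoromethyl group to make H1 more acidic and to ease its transfer. The ethyl group on C8 should support positive character developing there as C8-N7 stretches. The forecaster concluded that the cleavage of C8-N7 would be further along in bond order than the formation of H1-O3 at the transition state. It guessed a value for each of these two distances. The forecaster reasoned that the acidity of H1 should bring the barrier down, and it guessed a height for the barrier.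

How far must each bond travel? The path begins with an H1-C1 distance of 1.11 Å at the reactant end of the path and a C8-N7 distance of 1.57 Å, and its far end has an H1-O3 distance of 0.97 Å at the product end of the path. Between them, the optimised saddle point has 1.22 Å for H1-O3 and 1.39 Å for H1-C1 and 1.96 Å for C8-N7 at the transition state. On the forming bond, the forecast of 1.30 Å for H1-O3 came out 0.08 Å too long, which counts as a hit. The forecast of 2.05 Å for C8-N7 came out 0.09 Å too long, which counts as a hit.

How far has each bond come in bond order? H1-O3 stands at 51% of its change in bond order, and H1-C1 stands at 52% of its change in bond order. C8-N7 stands at 44% of its change in bond order. The blind forecast that C8-N7 would be further along than H1-O3 at the transition state has the numbers leaning against it: they put H1-O3 ahead in bond order, though not by enough on every measure for a firm call.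

What of the hydrogen in transit? At the transition state, H1-C1 and H1-O3 are about equally far along, and along the path H1-C1 and H1-O3 change together.

Where does the saddle point lie between the two ends? The three forming and breaking bonds have made 49% of their change in bond order on average at the transition state, and the saddle point is central. Over the whole path, along the path the bonds change in one stage.

What moves as the saddle point is crossed? The transition state carries a single imaginary frequency of 1175i cm-1. Of the stretching of the three forming and breaking bonds in the imaginary mode, H1-O3 makes up 49%, and of the stretching of the three forming and breaking bonds in the imaginary mode, H1-C1 makes up 51%. Of the stretching of the three forming and breaking bonds in the imaginary mode, C8-N7 makes up 0%.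

And what happens to the charges on the two atoms of the formal charge pair? The path opens with a charge of -0.70 e on O3 at the reactant end of the path and a charge of 0.27 e on N7. The saddle point has a charge of -0.50 e on O3 at the transition state and a charge of 0.14 e on N7.

How high is the climb to this point? What follows is electronic energy with zero-point energy at ωB97M-V/def2-TZVP on geometries from B3LYP-D3(BJ)/def2-SVP in the gas phase, with each barrier counted from the reactant at its lowest located minimum, wherever nothing else is named. The calculation gives a 15.0 kcal/mol barrier at ωB97M-V/def2-TZVP//B3LYP-D3(BJ)/def2-SVP in the gas phase, in electronic energy with zero-point energy, above the reactant at its lowest located minimum. The blind forecast of 26.0 kcal/mol for the barrier in electronic energy with zero-point energy above the reactant at its lowest located minimum at ωB97M-V/def2-TZVP//B3LYP-D3(BJ)/def2-SVP in the gas phase came out 11.0 kcal/mol too high.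

Where does the step end, once the alkene and the hydroxylamine have parted? The two sides are linked by a 2.3 kcal/mol reaction energy at ωB97M-V/def2-TZVP//B3LYP-D3(BJ)/def2-SVP in the gas phase, in electronic energy with zero-point energy, between the separate, relaxed molecules of the two sides.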